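Question: for the rearrangement `[H]/N=[C:8](/CC)[CH:3](C)[C-:7]=[NH2+:5]>>[H]/N=[C:8](CC)\[C:7]([NH2:5])=[CH:3]/C`, how high is the barrier, and how does the number move when the level of theory is changed while the structures stay as optimised?

Answer. The bonds come first. C8-C7 forms and C8-C3 breaks. In the reactant `[H]/N=[C:8](/CC)[CH:3](C)[C-:7]=[NH2+:5]`, C8 is the imine carbon that carries the ethyl group, and it is bonded to C3, which also carries a methyl group and a hydrogen. C3 in turn is bonded to C7, the carbon drawn with the negative charge, and C7 is joined by a double bond to N5, the nitrogen drawn with the positive charge. In the product `[H]/N=[C:8](CC)\[C:7]([NH2:5])=[CH:3]/C`, the imine carbon C8 stands on C7. The whole imine group has thus moved from one carbon to its neighbour. The drawn structures show two further changes. C7-N5 drops to a single bond, which leaves N5 as a plain amino group, and both formal charges are gone. C7-C3 rises to a double bond, with the methyl group still on C3. The migrating carbon is in contact with both its old and its new partner as it moves, and so at the saddle point the reacting atoms C8, C3 and C7 form a ring of three atoms.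

What is open now is a matter of energy. How high is the climb to this saddle point? What does each of the other levels give for it? How does the reaction energy come out at each of them?

A convention is needed for the energies: the level is B3LYP-D3(BJ)/def2-SVP in the gas phase and the energies are given in electronic energy, unless something else is named; a barrier is counted from the minimum at the reactant end of the path.

On the barrier, with the saddle point and the minima on both sides kept as optimised at B3LYP-D3(BJ)/def2-SVP, the barrier in electronic energy above the minimum at the reactant end of the path in the gas phase comes to 28.1 kcal/mol at B3LYP-D3(BJ)/def2-SVP, 27.7 kcal/mol at B3LYP/def2-SVP, 30.0 kcal/mol at M06-2X/def2-TZVP and 32.1 kcal/mol at ωB97M-V/def2-TZVP.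

The reaction energies go in the same order of levels. The geometry's own level yields a reaction energy of -33.7 kcal/mol in electronic energy between the minima at the two ends of the path at B3LYP-D3(BJ)/def2-SVP in the gas phase. Leaving out the dispersion term gives a reaction energy of -33.9 kcal/mol in electronic energy between the minima at the two ends of the path at B3LYP/def2-SVP//B3LYP-D3(BJ)/def2-SVP in the gas phase. The third level in the row returns a reaction energy of -32.8 kcal/mol in electronic energy between the minima at the two ends of the path at M06-2X/def2-TZVP//B3LYP-D3(BJ)/def2-SVP in the gas phase. The fourth has a reaction energy of -30.8 kcal/mol in electronic energy between the minima at the two ends of the path at ωB97M-V/def2-TZVP//B3LYP-D3(BJ)/def2-SVP in the gas phase.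

Now the shifts of the barrier against the geometry's own level. On the dispersion term, at B3LYP-D3(BJ)/def2-SVP, in electronic energy, the D3(BJ) dispersion term moves the barrier, counted from the minimum at the reactant end of the path, by 0.4 kcal/mol, which counts as about the same. Next in the row, going from B3LYP-D3(BJ)/def2-SVP to M06-2X/def2-TZVP//B3LYP-D3(BJ)/def2-SVP, in electronic energy in the gas phase, raises the barrier, counted from the minimum at the reactant end of the path, by 1.9 kcal/mol. Finally, going from B3LYP-D3(BJ)/def2-SVP to ωB97M-V/def2-TZVP//B3LYP-D3(BJ)/def2-SVP, in electronic energy in the gas phase, raises the barrier, counted from the minimum at the reactant end of the path, by 4.0 kcal/mol.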